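What does the step `O=[C:1]=[CH:3]F.C[CH:9]=[O:7]>>C[C@H:9]1[C@@H:3](F)[C:1](=O)[O:7]1` involve, and how large is its barrier?

Take the bonds that have to change. C3-C9 and C1-O7 are the two bonds that form, C3-C1 drops to a single bond, and C9-O7 drops to a single bond. As drawn, from left to right, this step is a [2+2] cycloaddition of a ketene with a carbonyl compound to a beta-lactone.

Now the two molecules, one at a time. The ketene is `O=[C:1]=[CH:3]F`, fluoroketene. Its chain runs from a terminal oxygen through C1 to C3. C1 is the central carbon: it carries two double bonds, one to that oxygen and one to C3, and it bears no hydrogen. C3 is the end carbon of the chain and bears a fluorine and a hydrogen. The carbonyl compound is `C[CH:9]=[O:7]`, acetaldehyde. Its C9 bears a methyl group and a hydrogen and is doubly bonded to O7, and O7 has no other bond.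

The labels pair the atoms crosswise: C3 of the ketene is joined to C9 of the aldehyde, and C1 is joined to O7. The terminal oxygen on C1 carries no label, and none of its bonds stands among the changes.

The product, `C[C@H:9]1[C@@H:3](F)[C:1](=O)[O:7]1`, has a four-membered ring of C1, C3, C9 and O7. In that ring C1 is the carbonyl carbon of the lactone, C3 bears the fluorine and a hydrogen, and C9 bears the methyl group and a hydrogen. C3 and C9 are now stereocentres, and the drawn product specifies the configuration at each.

Electronic energies in the gas phase, barriers from the separated molecules; both levels on geometries from B3LYP-D3(BJ)/def2-SVP. At M06-2X/def2-TZVP this step's barrier is 13.5 kcal/mol, at ωB97M-V/def2-TZVP 12.8 kcal/mol: a move by -0.7 kcal/mol. For that change the class's median is -0.9 kcal/mol over 357 steps computed alike; eight of ten lie between -1.3 kcal/mol and 0.0 kcal/mol; this step lies inside that span. For a next step of this class computed alike: add the class's median to the barrier at M06-2X/def2-TZVP and allow for 0.9 kcal/mol: so near the sum came to the barrier at ωB97M-V/def2-TZVP in eight of ten or more of these steps. For this step the sum is 12.6 kcal/mol and the barrier at ωB97M-V/def2-TZVP 12.8 kcal/mol: 0.2 kcal/mol apart, within the allowance.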